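Start with the groups on the reacting atoms, and read them off the reaction as drawn: `C[C:3](N)([C:8](=O)O)[CH2:4][O:2]N>>C[C:3](N)([O:2]N)[CH2:4][C:8](=O)O`. This step is classed by the bonds that change in it: a carbon-carbon bond forms, a carbon-oxygen bond forms, a carbon-carbon bond breaks and a carbon-oxygen bond breaks; the other members are steps that start from one molecule, taken from two public data sets and computed anew, that share this pattern. For the class it counts which bonds change and which of them share an atom, nothing else in the molecule; no member has more than 10 non-hydrogen atoms.

What does C3 carry in the reactant? It is a quaternary carbon with four different neighbours: a methyl group, an amino group, the carboxylic acid carbon C8 and the methylene carbon C4. What sits on C8? You see a doubly bonded oxygen and a hydroxyl group. And on C4? Besides its two hydrogens and its bond to C3, it holds O2, and O2 carries an amino group of its own. You can count nine non-hydrogen atoms in the molecule, and you find no formal charge and no ring in either drawing.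

Which bonds change? On the breaking side, C3-C8 breaks and C4-O2 breaks. On the forming side, C4-C8 forms and C3-O2 forms. What is new in the product? C3 now bears O2 with its amino group, and C4 now bears the carboxylic acid group. And what do the reacting atoms do at the saddle point? There C3, C4, C8 and O2 form a ring of four atoms.

On geometries from B3LYP-D3(BJ)/def2-SVP throughout: electronic energies in the gas phase, with barriers from the minimum at the reactant end of the path. This step's barrier reads 74.6 kcal/mol at B3LYP-D3(BJ)/def2-SVP and 80.5 kcal/mol at ωB97M-V/def2-TZVP, a move by +5.9 kcal/mol. That move has a median of +4.9 kcal/mol in its class (95 steps computed alike) and runs from +1.5 kcal/mol to +8.1 kcal/mol in eight of ten: this step lies inside that span. With the median of the class added, the barrier at B3LYP-D3(BJ)/def2-SVP met the one at ωB97M-V/def2-TZVP within 3.4 kcal/mol in eight of ten or more of the counted steps; the same sum and allowance serve for a next step computed alike. Taken as it is, this step's barrier at B3LYP-D3(BJ)/def2-SVP misses the one at ωB97M-V/def2-TZVP by 5.9 kcal/mol; with the median added the sum reads 79.5 kcal/mol and misses by 1.0 kcal/mol: within the allowance. This step is one of the 95 steps counted.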